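The dimethylcarbamoyl member: `CN(C)C(=O)[C:7]1=[CH:2][C@@H:8](C)[O:9]1>>CN(C)C(=O)[C:7](/[CH:2]=[CH:8]/C)=[O:9]`. The nitro member: `C[C@H:8]1[CH:2]=[C:7]([N+](=O)[O-])[O:9]1>>C/[CH:8]=[CH:2]/[C:7]([N+](=O)[O-])=[O:9]`. One class holds both reactions shown: taken from left to right as drawn, either one is a four-electron ring opening of a 2H-oxete.

Both members share one ring on the left-hand side and one chain skeleton on the right-hand side. Each left-hand side is a four-membered ring of three carbon atoms and one oxygen atom, with one carbon-carbon double bond in it. The ring runs O9, C7, C2, C8 and back to O9, with C7-C2 as its double bond and a methyl group on C8. Each right-hand side is an open chain, with that methyl group at one end and the varied group on C7 at the other. O9-C8 breaks, and the ring is gone. O9-C7 rises to a double bond, which makes O9 a carbonyl oxygen. C2-C8 rises to a double bond. C7-C2 drops to a single bond. The one group changed between the members stands on C7: the dimethylcarbamoyl member has a dimethylcarbamoyl group there, bound through its carbonyl carbon, and the nitro member has a nitro group, bound through its nitrogen. On both sides the group sits directly on C7, an atom whose bonds change: a ring atom between O9 and C2 on the left-hand side, the carbonyl carbon on the right-hand side.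

The four numbers rest on the structures optimised at B3LYP-D3(BJ)/def2-SVP; both reaction energies are defined alike: the difference between the reactant and the product, each at its lowest located minimum, with the left-hand side subtracted; a difference of 1.0 kcal/mol or less is too close to call; above that, the lower reaction energy is the more negative or less positive one; gas phase and electronic energy are common to the four reaction energies. The dimethylcarbamoyl member's reaction energy at B3LYP/def2-SVP amounts to -27.1 kcal/mol, the nitro member's to -34.4 kcal/mol; the nitro member's reaction energy is the lower of the two, by 7.3 kcal/mol. At B3LYP-D3(BJ)/def2-SVP, -27.5 kcal/mol is computed as the reaction energy of the dimethylcarbamoyl member, -34.7 kcal/mol as that of the nitro member, so that the nitro member lies 7.2 kcal/mol lower. The difference, the nitro member's reaction energy less the dimethylcarbamoyl member's, is what a formal exchange would cost or give: the nitro member's reaction forwards together with the dimethylcarbamoyl member's backwards. As the level changes, the dimethylcarbamoyl member's reaction energy shifts by -0.4 kcal/mol, the nitro member's by -0.3 kcal/mol; the difference between the two changes by 0.1 kcal/mol, from -7.3 kcal/mol to -7.2 kcal/mol. From 264 reactions of this class 368 pairs were formed and counted: 0.3 kcal/mol is the median size of a difference's change, 0.6 kcal/mol that of a reaction energy's shift; in eight pairs out of ten the change is 0.6 kcal/mol or less; ranking is possible at B3LYP/def2-SVP for 310 pairs: at B3LYP-D3(BJ)/def2-SVP the ranking comes out the same in 297, opposite in none, too close to call in 13; this pair was itself counted. For one more pair from the class, the difference at B3LYP/def2-SVP serves as the estimate at B3LYP-D3(BJ)/def2-SVP, to within 0.6 kcal/mol eight times out of ten; in 297 of the 310 ranked pairs the lower member stays the same; the 0.3 kcal/mol of a difference compares with 0.6 kcal/mol for a reaction energy on its own: at least double; the counts compare one setting with the other and give no verdict on either level. Held against that rule, this pair's difference changes by 0.1 kcal/mol, within the rule's 0.6 kcal/mol; and the nitro member keeps the lower reaction energy from B3LYP/def2-SVP to B3LYP-D3(BJ)/def2-SVP.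

How often such an estimate holds was counted on some computed cases of the class; for further cases it may hold less often.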